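How high is the barrier when the saturated ring of a substituted phthalazine leaves its starting shape? The structure is `[CH3:3][C@H:1]1[CH2:6][C@@H:4]([CH3:2])[CH2:5][N:7]([CH2:8]1)c1nncc2c(c(c(cc21)OC)OC)OC`, a phthalazine with methoxy groups on its benzene ring and a piperidine on the carbon beside the ring nitrogens. No bond forms or breaks: this is a piperidine ring leaving its chair. The moving part is the ring path C5-C4-C6-C1-C8-N7. OrbMol v2 (a neural network potential) supplied both geometries and energies. N7 joins this ring to the aromatic carbon, while C4 carries methyl group C2 and C1 carries methyl group C3. The ring carbons C5, C6 and C8 bear hydrogens alone, and C6 lies between the methyl-bearing carbons. The potential was fitted to ωB97M-V/def2-TZVPD. The drawing leaves several matters open. Which way do the methyl groups point at the start? What shape does the ring reach? Does the geometry at N7 change along the path, and how deep does the ring pucker run? The chair is the one in which C2 on C4 is equatorial and C3 on C1 is equatorial. The two minima are a chair and a twist-boat. The total of the bond angles around N7 moves from about 345° through 356° at the saddle point to about 340°. The total pucker of the ring goes from 0.55 Å in the chair to 0.58 Å at the saddle point and to 0.80 Å in the twist-boat. Gas-phase electronic energy is meant, counted from the first minimum. The path crosses a saddle point 11.5 kcal/mol above the start. The path began from one starting conformer. Counted from the start, the final form is 5.2 kcal/mol higher. The twist-boat sits behind a return barrier of 6.3 kcal/mol. This is the first leg of a ring inversion; the way on to the other chair was not computed.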